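`C(O)[C@@H]1[C@H]([C@@H]([C@H]([C@H](O1)O[C@H]1[C@@H]([CH2:6][N:5]([C:2](=[O:4])[CH3:3])[C@@H:1]1CO)O)O)O)O[C@H]1[C@@H]([C@H]([C@@H]([C@H](O1)C)O)O)O`

At the carbon end of C2-N5 we find methyl C3 and carbonyl oxygen O4, and at the nitrogen end we find the ring carbons C1 and C6 of a pyrrolidine. C1 carries a hydroxymethyl group, and its ring neighbour holds the oxygen that leads out to the sugars. C6 is a ring methylene, and its ring neighbour carries a hydroxyl group. Here is the whole molecule: `C(O)[C@@H]1[C@H]([C@@H]([C@H]([C@H](O1)O[C@H]1[C@@H]([CH2:6][N:5]([C:2](=[O:4])[CH3:3])[C@@H:1]1CO)O)O)O)O[C@H]1[C@@H]([C@H]([C@@H]([C@H](O1)C)O)O)O`. Out along that oxygen we pass a sugar ring with a hydroxymethyl group, then a further sugar ring with a methyl group, and both stand well away from the acetyl group. What happens here is a turn about the bond from carbon to nitrogen in a tertiary amide. The drawing leaves us several questions on the board. Which ring carbon stands beside O4 at each end of the turn, and how do C1 and C6 pass the carbonyl on the way? Does C2-N5 stretch at the top, and does N5 keep its bonds in one plane? Do C2-O4 and C2-C3 feel the turn? What does the climb cost, and where does the step end? Structures and energies were taken from OrbMol v2 (a neural network potential). In the first minimum C1 stands on the side of O4, and in the second minimum C6 does. The torsion O4-C2-N5-C6 moves from about 170° in the first minimum to 53° in the transition structure and to about -5° in the second minimum. In the first minimum the dihedral angle O4-C2-N5-C1 is about 5°, at the saddle point -64°, in the second minimum about -175°. At the transition state C1 and C6 straddle the carbonyl plane and lean toward O4. C2-N5 is 1.36 Å in the first minimum, 1.45 Å in the transition state and 1.36 Å in the second minimum. The sum of the three bond angles at N5 is 359° in the first minimum, about 330° in the transition state and 359° in the second minimum. In the first minimum C2-O4 is 1.22 Å, at the transition state 1.20 Å, in the second minimum 1.22 Å. At the saddle point C2-C3 is 1.50 Å; it is 1.51 Å in the first minimum and 1.51 Å in the second minimum. Barriers count from the starting form, in gas-phase electronic energy, except where stated. We write up a barrier of 16.3 kcal/mol in electronic energy. The path was followed from one initial conformer. Beside it we put 16.2 kcal/mol as the free energy of activation at 298 K (Grimme's treatment of low modes). The potential aims to copy ωB97M-V/def2-TZVPD. The step ends 1.5 kcal/mol above its start in electronic energy. Just one of the two ways over the top was followed. We also note a barrier of 14.8 kcal/mol in electronic energy for the way back. The free energy of the step at 298 K comes to 1.7 kcal/mol.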